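`NC(=O)[C:5](/[CH:9]=[CH:4]/CCC[CH:3]=[CH2:7])=[CH2:6]`

Let us start with what stands on the board. C5 carries the amide group and has two carbon neighbours: C6, a methylene end joined to it by a double bond, and C9, which bears one hydrogen. C9 is double-bonded to C4. From C4 runs a chain of three methylene carbons, and that chain ends at C3. C3 is double-bonded to C7, the other methylene end. Here is the reaction as we draw it: `NC(=O)[C:5](/[CH:9]=[CH:4]/CCC[CH:3]=[CH2:7])=[CH2:6]>>NC(=O)[C:5]1=[CH:9][C@@H:4]2CCC[C@@H:3]2[CH2:7][CH2:6]1`. The step drawn here, read from left to right, is an intramolecular Diels-Alder reaction.

Two bonds form, C4-C3 and C6-C7. In the drawing, C9-C5 rises to a double bond, and C4-C9, C5-C6 and C3-C7 each drop to a single bond. The product as drawn has a five-membered ring fused to a six-membered ring, and the amide group sits on the six-membered ring. The new rings meet at C4-C3, and at the transition state the ring fusion is cis.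

What can we draw from the structures with no calculation at hand? The forecaster reasoned that the short chain would compress the transition state. The forecaster argued that the amide group would give only a modest electronic match with an unactivated alkene. From those two points the forecaster guessed a value for the barrier. The forecaster expected C4-C3 to lead C6-C7, since the short chain should constrain C3 and C4. The forecaster argued that the amide group on C5 would make C6 the more electron-poor end, and, mistakenly, that this should support the same lead; such polarity would instead favour earlier bonding at C6. The forecaster judged that the weak electronic activation would make the transition state central. The forecaster concluded that the step would pass through a single saddle with no hidden intermediate.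

Now we turn to the path. Unless something else is named, barriers are counted from the minimum at the reactant end of the path and given in electronic energy, in the gas phase, at B3LYP-D3(BJ)/def2-SVP. Throughout, the charges are IAO charges and the bond orders are of Wiberg's kind, in the IAO basis.

Take the two forming bonds, C4-C3 and C6-C7. At 24% of the stretch of the path in which the bonds change, the electronic energy at B3LYP-D3(BJ)/def2-SVP in the gas phase is 13.0 kcal/mol above the minimum at the reactant end of the path, with C4-C3 at 2.58 Å (bond order 0.11), C6-C7 at 2.37 Å (0.18).

Where does the transition state lie? The transition state lies at 42% of the stretch of the path in which the bonds change. The blind forecast that the transition state would be central does not hold: the two forming bonds have made 34% of their change in bond order at the transition state, on average: by that measure (under 40% early, over 60% late) it is early; where it lies on the way, in per cent of the stretch, is another measure.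

As for the sequence of the two forming bonds, the blind forecast that C4-C3 would change before C6-C7 along the path has the numbers leaning against it: they put C6-C7 ahead, though not by enough on every measure for a firm call.

How high is that transition state? The computed climb comes out as a barrier of 21.5 kcal/mol at ωB97M-V/def2-TZVP//B3LYP-D3(BJ)/def2-SVP in the gas phase, in electronic energy, above the minimum at the reactant end of the path. Alongside it the calculation has a barrier of 16.0 kcal/mol at B3LYP-D3(BJ)/def2-SVP in the gas phase, in electronic energy, above the minimum at the reactant end of the path. The blind forecast of 28.0 kcal/mol for the barrier in electronic energy above the minimum at the reactant end of the path at B3LYP-D3(BJ)/def2-SVP in the gas phase turned out 12.0 kcal/mol too high.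

The blind forecast that the path would run in one stage holds: the path has a single stage.

We return to C4-C3 and C6-C7. At 97% of the stretch of the path in which the bonds change, the electronic energy at B3LYP-D3(BJ)/def2-SVP in the gas phase is 26.2 kcal/mol below the minimum at the reactant end of the path, with C4-C3 at 1.76 Å (bond order 0.89), C6-C7 at 1.57 Å (0.98). From the point at 97% of that stretch the energy has 13.6 kcal/mol yet to fall to the minimum at the product end of the path. The calculation gives a reaction energy of -39.8 kcal/mol at B3LYP-D3(BJ)/def2-SVP in the gas phase, in electronic energy, between the minima at the two ends of the path.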